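`F[C:9](=[CH2:5])[CH:8]=[O:1].C1[CH:6]=[CH:7]1>>F[C:9]1=[CH:8][O:1][C@@H:7]2C[C@@H:6]2[CH2:5]1`

`CC[C:9](=[CH2:5])[CH:8]=[O:1].C1[CH:6]=[CH:7]1>>CC[C:9]1=[CH:8][O:1][C@@H:7]2C[C@@H:6]2[CH2:5]1`

The two reactions drawn here belong to one class: read from left to right, each is a hetero-Diels-Alder reaction of a heterodiene with an alkene.

The fluoro member and the ethyl member share one alkene, cyclopropene, and one heterodiene skeleton, an unsaturated aldehyde whose chain runs C5, C9, C8, O1. In cyclopropene the double bond C6-C7 lies in a three-membered ring closed by an unlabelled methylene carbon. Two bonds form: C5-C6 joins the methylene end of the heterodiene to the alkene, and O1-C7 joins the aldehyde oxygen to the other alkene carbon. C5-C9, C8-O1 and C6-C7 each drop to a single bond, and C9-C8 rises to a double bond. The one changed group sits on C9: fluorine in the fluoro member, an ethyl group in the ethyl member. C9 is an inner carbon of the heterodiene, belongs to neither new bond, and is directly bonded to C5. Each product is a six-membered ring of O1, C8, C9, C5, C6 and C7, with the C9 group on its double bond and a cyclopropane ring fused at C6-C7.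

Electronic energy and the gas phase apply to every barrier here; no structure is optimised anew for either level: the geometries are those of B3LYP-D3(BJ)/def2-SVP; a barrier means, for both members, the height above the separated molecules; gaps of 1.0 kcal/mol or less are left uncalled. The members are compared by their exo transition states, and the endo ones are left out. At B3LYP-D3(BJ)/def2-SVP one finds a barrier of 10.1 kcal/mol for the fluoro member and of 12.0 kcal/mol for the ethyl member; between the two lies a gap of 1.9 kcal/mol, the fluoro member being the lower. The fluoro member's barrier stands at 12.8 kcal/mol and the ethyl member's at 15.0 kcal/mol at B3LYP-D3(BJ)/def2-TZVP, a gap of 2.2 kcal/mol with the fluoro member as the lower. From B3LYP-D3(BJ)/def2-SVP to B3LYP-D3(BJ)/def2-TZVP the fluoro member's barrier moves by +2.7 kcal/mol and the ethyl member's by +3.0 kcal/mol; with its sign, as the ethyl member's barrier less the fluoro member's, the gap reads +1.9 kcal/mol and then +2.2 kcal/mol: a move of 0.3 kcal/mol. For the 110 pairs counted in this class, which 138 reactions make up, the same change of level moves a barrier by 3.7 kcal/mol in the median and a pair's gap by 0.3 kcal/mol, sizes without sign; eight of ten gaps move by 0.6 kcal/mol or less; where the gap is called at B3LYP-D3(BJ)/def2-SVP, in 65 pairs, the order holds at B3LYP-D3(BJ)/def2-TZVP in 63, turns in none and is too close to call in 2; this pair is one of those counted. With a further pair of the class in view, the gap at B3LYP-D3(BJ)/def2-SVP stands for the gap at B3LYP-D3(BJ)/def2-TZVP, give or take 0.6 kcal/mol in eight cases of ten; a single barrier is another matter: its median move, 3.7 kcal/mol, is at least twice the gap's, 0.3 kcal/mol; these numbers are on the change of level alone, not on how true either level is. Here the gap moves by 0.3 kcal/mol, which is within the allowance of 0.6 kcal/mol; the fluoro member has the lower barrier at B3LYP-D3(BJ)/def2-SVP and at B3LYP-D3(BJ)/def2-TZVP alike: the order holds.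

How often such an estimate holds was counted on some computed cases of the class; for further cases it may hold less often.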